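On seeing the structures, the forecaster thought at once of where an electron pair should go. The reaction as drawn is `Fc1ccccc1[C:1]([CH2:7][C:6](=[O:3])[O-:8])=[O:5]>>[O:3]=[C:6]=[O:8].Fc1ccccc1[C:1](=[CH2:7])[O-:5]`. The step drawn here, read from left to right, is a loss of carbon dioxide from a beta-keto carboxylate.

The anion on the left is a carboxylate whose carbon C6 carries O3 and O8. C7 is a methylene carbon that links C6 to the ketone carbon C1. C1 bears O5 and a benzene ring, and that ring has fluorine on the carbon next to the point of attachment. One bond is drawn as breaking, C6-C7. In the drawing, C7-C1 rises to a double bond and C1-O5 drops to a single bond, while O8-C6 rises to a double bond in the carbon dioxide that leaves.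

The forecaster reasoned that the pair of the breaking bond should stay on C7 and pass straight into the carbonyl at C1 and onto O5. The forecaster assumed that the ketone would act as the electron sink. The forecaster argued that conjugation with the aryl ketone should ease the carbanion forming at C7, and it argued that the fluorine should pull on the enolate oxygen. The forecaster thought that the price of the step would lie in moving charge from the carboxylate oxygens onto O5. A barrier eased by the aryl and fluoro groups was expected, since both should help the enolate.

For the geometry, the forecaster pictured a carbon dioxide fragment already straightening at the saddle point, and it pictured C1-C7 already shortened toward a double bond. The forecaster inferred a definite distance for C6-C7 from that picture. The forecaster concluded that the transition state would be late, with the enolate character and the carbon dioxide character largely developed by then.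

How far does the breaking bond stretch on the way to the saddle point? The computed path opens with C6-C7 at 1.56 Å at the reactant end of the path and reaches C6-C7 at 2.48 Å at the transition state. The forecast of 2.10 Å for C6-C7 proved 0.38 Å too short.

The next question concerns the electrons at that same point. Bond orders are Wiberg bond orders in the IAO basis and charges are IAO charges, at B3LYP-D3(BJ)/ma-def2-SVP (with p functions on hydrogen). The optimised structure has C6-C7 with a bond order of 0.16 at the transition state. C6-C7 stands at 84% of its change in bond order. The carbon dioxide end of the structure shows O8-C6 with a bond order of 1.84 and O3-C6 with a bond order of 1.83. The enolate end shows C7-C1 with a bond order of 1.49 and C1-O5 with a bond order of 1.41.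

The charges on the two carbons of the breaking bond can be read in pairs. For the carboxylate carbon, the calculation sets 0.52 e on C6 at the reactant end of the path beside 0.66 e on C6 at the transition state. For the methylene carbon, the pair is -0.37 e on C7 at the reactant end of the path and -0.53 e on C7 at the transition state. The path has a single stage. On where the saddle point stands along that path, the blind forecast that the transition state would be late holds: the transition state is late.

That leaves the energies, and the question of how high the saddle point lies. What follows is electronic energy at ωB97M-V/def2-TZVP on geometries from B3LYP-D3(BJ)/ma-def2-SVP (with p functions on hydrogen) in a conductor-like polarizable continuum model of water, with each barrier counted from the minimum at the reactant end of the path, wherever nothing else is named; the geometries were optimised in that medium too. The medium comes first, on the smaller basis. Going from the gas phase to a conductor-like polarizable continuum model of water at B3LYP-D3(BJ)/ma-def2-SVP (with p functions on hydrogen), both on the geometries optimised in a conductor-like polarizable continuum model of water, in electronic energy, raises the barrier, counted from the reactant at its lowest located minimum, by 9.1 kcal/mol. Likewise, going from the gas phase to a conductor-like polarizable continuum model of acetonitrile at B3LYP-D3(BJ)/ma-def2-SVP (with p functions on hydrogen), both on the geometries optimised in a conductor-like polarizable continuum model of water, in electronic energy, raises the barrier, counted from the reactant at its lowest located minimum, by 8.9 kcal/mol. Likewise, going from the gas phase to a conductor-like polarizable continuum model of dichloromethane at B3LYP-D3(BJ)/ma-def2-SVP (with p functions on hydrogen), both on the geometries optimised in a conductor-like polarizable continuum model of water, in electronic energy, raises the barrier, counted from the reactant at its lowest located minimum, by 8.1 kcal/mol.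

For the step as a whole, the calculation has a reaction energy of 17.7 kcal/mol at ωB97M-V/def2-TZVP//B3LYP-D3(BJ)/ma-def2-SVP (with p functions on hydrogen) in a conductor-like polarizable continuum model of water, in electronic energy, between the minima at the two ends of the path. Next comes the climb to the saddle point, compared across the functionals.

With the saddle point and the minima on both sides kept as optimised at B3LYP-D3(BJ)/ma-def2-SVP (with p functions on hydrogen), the barrier in electronic energy above the minimum at the reactant end of the path in a conductor-like polarizable continuum model of water comes to 22.1 kcal/mol at B3LYP-D3(BJ)/ma-def2-SVP (with p functions on hydrogen), 17.9 kcal/mol at B3LYP-D3(BJ)/def2-TZVP, 21.4 kcal/mol at M06-2X/def2-TZVP, 20.8 kcal/mol at PBE0-D3(BJ)/def2-TZVP and 21.5 kcal/mol at ωB97M-V/def2-TZVP. The blind forecast of 23.0 kcal/mol for the barrier in electronic energy above the minimum at the reactant end of the path at ωB97M-V/def2-TZVP//B3LYP-D3(BJ)/ma-def2-SVP (with p functions on hydrogen) in a conductor-like polarizable continuum model of water proved 1.5 kcal/mol too high, which counts as a hit.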